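`[CH:3]#[N+:1][NH-:2].C[C:5](C)=[CH:4]OC(F)(F)F`

Five atoms, C3, N1, N2, C5 and C4, make up the ring in which the bonds change in `[CH:3]#[N+:1][NH-:2].C[C:5](C)=[CH:4]OC(F)(F)F>>C[C:5]1(C)[NH:2][N:1]=[CH:3][C@H:4]1OC(F)(F)F`. As drawn, from left to right, this step is a 1,3-dipolar cycloaddition of a nitrile imine to an alkene.

Throughout this discussion, by bond order is meant the Wiberg bond order in the IAO basis, by charge the IAO charge. The partner on the left, `[CH:3]#[N+:1][NH-:2]`, is a chain of three heavy atoms. C3 carries one hydrogen and is drawn with a triple bond to N1, which bears the formal positive charge; N2, joined to N1 by a single bond, carries one hydrogen and the formal negative charge. The partner on the right, `C[C:5](C)=[CH:4]OC(F)(F)F`, has its double bond between C4 and C5. C5 bears two methyl groups, and C4 bears one hydrogen and the trifluoromethoxy group, attached through its oxygen.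

The two ends of the chain meet the two alkene carbons: C3 goes to C4 and N2 goes to C5. Two bonds form, C3-C4 and N2-C5. The drawn product is `C[C:5]1(C)[NH:2][N:1]=[CH:3][C@H:4]1OC(F)(F)F`, with the two methyl groups still on C5 and the trifluoromethoxy group still on C4. In it, C4-C5 drops to a single bond, and C3-N1, drawn triple on the left, stands as a double bond. N1 and N2 carry no formal charge there. A drawing settles which atoms meet; energies and places on the path come from the calculation. What follows is electronic energy at B3LYP-D3(BJ)/def2-SVP in the gas phase, with each barrier counted from the complex of the two partners, wherever nothing else is named.

Along the path, the atoms to watch are the two pairs that meet, C3 with C4 and N2 with C5. 1% into the stretch of the path in which the bonds change, the electronic energy at B3LYP-D3(BJ)/def2-SVP in the gas phase stands at 9.1 kcal/mol above the complex of the two partners; C3-C4 is 2.61 Å long (bond order 0.06), N2-C5 is 2.68 Å long (0.05).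

Where does the transition state lie? The transition state is reached at 31% of the stretch of the path in which the bonds change. How high does the path stand there? The calculation arrives at a barrier that comes to 14.6 kcal/mol in electronic energy above the complex of the two partners at B3LYP-D3(BJ)/def2-SVP in the gas phase. Beside it stands a barrier that comes to 15.9 kcal/mol in electronic energy above the complex of the two partners at ωB97M-V/def2-TZVP//B3LYP-D3(BJ)/def2-SVP in the gas phase.

How far have C3-C4 and N2-C5 come in bond order at the transition state? At the transition state the two forming bonds stand, on average, at 25% of their change in bond order; under 40% counts as early and over 60% as late, so it is early; the per cent of the stretch measures something else, the place on the way. The path runs in one stage.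

Then the bonds to read are C3-C4 and N2-C5 again. 99% into the stretch of the path in which the bonds change, the electronic energy at B3LYP-D3(BJ)/def2-SVP in the gas phase stands at 43.2 kcal/mol below the complex of the two partners; C3-C4 is 1.54 Å long (bond order 0.98), N2-C5 is 1.69 Å long (0.87).

The point at 99% of that stretch is not the path's end: its energy stands 11.7 kcal/mol above the minimum at the product end of the path. The step as a whole comes out with a reaction energy that comes to -54.9 kcal/mol in electronic energy between the minima at the two ends of the path at B3LYP-D3(BJ)/def2-SVP in the gas phase.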